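`COC(=O)C[N+:5](=[CH2:8])[O-:3].O=C1OC[CH:9]=[CH:6]1>>COC(=O)C[N:5]1[CH2:8][C@H:9]2COC(=O)[C@H:6]2[O:3]1`

`CC[N+:5](=[CH2:8])[O-:3].O=C1OC[CH:9]=[CH:6]1>>CC[N:5]1[CH2:8][C@H:9]2COC(=O)[C@H:6]2[O:3]1`

Taken from left to right as drawn, each of the two reactions is a 1,3-dipolar cycloaddition of a nitrone to an alkene.

The (methoxycarbonyl)methyl member and the ethyl member start from the same alkene partner, a five-membered unsaturated lactone with its double bond between C9 and C6 in the ring; C6 is the alkene carbon bonded to the lactone carbonyl carbon. Beside it on each left-hand side stands the nitrone, where N5 carries a positive charge, a double bond to the methylene end C8, and O3 with a negative charge. Each right-hand side is a single uncharged molecule with two rings fused at C9-C6: the lactone ring and a new five-membered ring of N5, C8, C9, C6 and O3. Two bonds form, C8-C9 and O3-C6. C8-N5 drops to a single bond, and C9-C6 drops to a single bond. The one group that is changed is the group on N5: (methoxycarbonyl)methyl in the one member, ethyl in the other. It sits directly on N5, an atom whose bonds change, on both sides: on the nitrone nitrogen at the left, and on the ring nitrogen between C8 and O3 at the right. In the (methoxycarbonyl)methyl member, one carbon links N5 to the ester group.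

Two reaction energies within 1.0 kcal/mol of each other are too close to call; otherwise the more negative one is named as the lower; neither kind of energy has structures of its own: structures and harmonic frequencies are those of B3LYP-D3(BJ)/def2-SVP; a reaction energy is, for both members, the difference between the separate, relaxed molecules of the two sides, left-hand side subtracted from right-hand side; only the kind of energy changes; level and medium stay B3LYP-D3(BJ)/def2-SVP and the gas phase; in the zero-point-corrected energy each molecule's electronic energy is raised by the zero-point energy of its harmonic vibrations.

In electronic energy, -28.1 kcal/mol is computed as the reaction energy of the (methoxycarbonyl)methyl member, -26.6 kcal/mol as that of the ethyl member; the (methoxycarbonyl)methyl member's reaction energy is the lower of the two, by 1.5 kcal/mol.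

For the reaction energy in the zero-point-corrected energy the calculation returns -23.9 kcal/mol for the (methoxycarbonyl)methyl member and -22.7 kcal/mol for the ethyl member, so that the (methoxycarbonyl)methyl member lies 1.2 kcal/mol lower.

The difference, the ethyl member's reaction energy less the (methoxycarbonyl)methyl member's, is itself a reaction energy: that of a formal exchange, the ethyl member's reaction run forwards and the (methoxycarbonyl)methyl member's run backwards.

The step from electronic energy to the zero-point-corrected energy changes the reaction energy of the (methoxycarbonyl)methyl member by +4.2 kcal/mol and that of the ethyl member by +3.9 kcal/mol: the difference goes from +1.5 kcal/mol to +1.2 kcal/mol, a change of 0.3 kcal/mol.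

For 542 counted pairs from 654 reactions of the class, a pair's difference changes by a median of 0.3 kcal/mol, against 4.2 kcal/mol for a reaction energy alone, both as sizes; in eight pairs out of ten the change is 0.5 kcal/mol or less; 389 pairs can be ranked in electronic energy, and in the zero-point-corrected energy the ranking is unchanged in 383, reversed in none and lost, as too close, in 6; this pair was itself counted for the class.

If a further pair from the class is to be judged, carry the difference in electronic energy over unchanged; eight times out of ten the difference in the zero-point-corrected energy lies within 0.5 kcal/mol of that; in 383 of the 389 ranked pairs the lower member stays the same; for a single reaction energy the median shift is 4.2 kcal/mol: at least twice a difference's 0.3 kcal/mol; the accuracy of the harmonic treatment is not what these counts test.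

Carried over unchanged, this pair's difference would be off by 0.3 kcal/mol, within the 0.5 kcal/mol allowed; and the (methoxycarbonyl)methyl member keeps the lower reaction energy from electronic energy to the zero-point-corrected energy.

How often such an estimate holds was counted on some computed cases of the class; for further cases it may hold less often.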